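Start with what the forecaster had before it: `c1(C(=O)O)c([C@H]([N:9](C2CCCCCC2)CCC[CH2:4][Br:5])c2n(-c3cc(ccc3)Oc3ccccc3)nnn2)c2c([nH]1)cc(Cl)cc2>>C1[CH2:4][N+:9](C2CCCCCC2)(CC1)[C@@H](c1c(C(=O)O)[nH]c2cc(ccc12)Cl)c1nnnn1-c1cc(ccc1)Oc1ccccc1.[Br-:5]`. It had the bonds that change as well, N9-C4 forming and C4-Br5 breaking, and it had no number from any calculation. As drawn, the step is a displacement of bromide by an amine of the same chain, which closes a ring. What can you read off the drawing yourself? The amine nitrogen carries a cycloheptyl ring, a four-carbon chain ending in bromine, and a carbon bearing the indole and the tetrazole. The products are a cation with a five-membered ring and a bromide ion.

So what would you reason from there? The forecaster reasoned that a neutral molecule separates charge here, and it argued that this separation should be costly in the gas phase. The forecaster thought that only the attraction within the developing ion pair and the polarisability of the large molecule would pay for it. It reasoned that the tetrazole would lower the nucleophilicity of N9. The short chain should also bend the angle at C4 away from ideal. On the other side, bromide should be a good leaving group with a fairly weak bond to carbon. The departing bromine might find stabilisation from the indole hydrogen or the acid hydrogen, and the polar tetrazole might help with the charge. The forecaster concluded that these opposing effects would balance out at one estimate for the barrier.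

And the transition state? Charge separation should make the step uphill in the gas phase, so the forecaster reasoned that the transition state should be late. It expected C4-Br5 to be greatly stretched and N9-C4 to be largely formed, though longer than in the product.

Now the calculation. A neural network potential named OrbMol v2 gave both geometries and energies. Barriers start from the path's first minimum, as gas-phase electronic energy.

How high is the barrier? The computation returns a 30.3 kcal/mol barrier. The blind guess of 24.0 kcal/mol for the barrier proved 6.3 kcal/mol too low. For the step as a whole, you have a reaction energy of 10.0 kcal/mol, between the minima at either end, with the products still together as an ion pair. The path was followed from one initial conformer.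

What does the saddle point look like? Wiberg bond orders were taken from GFN2-xTB. The computed structure has an N9-C4 bond order of 0.36 in the transition structure and a C4-Br5 bond order of 0.51.

Take N9-C4: you have N9-C4 of length 1.53 Å at the end of the path and N9-C4 at 2.03 Å at the saddle. The forecast of 2.07 Å for N9-C4 ended up 0.04 Å too long.

And C4-Br5? Here the computed values are C4-Br5 at 1.95 Å at the path's reactant end and C4-Br5 at 2.54 Å at the transition state. The guess of 2.60 Å for C4-Br5 was 0.06 Å too long. The potential mimics ωB97M-V in def2-TZVPD. The uphill reaction energy belongs to the gas phase. A polar solvent stabilises the ammonium and bromide ions, and there such a ring closure runs downhill.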